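Bonds to make and break in `C/[N:1]=[C:6](\C1CC1)[CH-:4][N+:7]#[C:8]c1cccc(C#N)c1>>C[n:1]1[c:6](C2CC2)[cH:4][n:7][c:8]1-c1cccc(C#N)c1`: C8-N1 forms, and no pair of bonded atoms comes apart. The step drawn here, read from left to right, is a ring closure of a C-imidoyl nitrile ylide to an imidazole. On the left stands one open-chain molecule with two formal charges: minus on C4, which carries one hydrogen, and plus on N7. N7 is joined to C8 by a triple bond, and N1 to C6 by a double bond. N1 is the imine nitrogen and carries a methyl group. C8 is the end of the nitrile ylide part and carries a phenyl ring with a cyano group in the meta position. C6 carries a cyclopropyl group. On the right stands one neutral molecule, the imidazole, a five-membered ring with two nitrogens. The new bond C8-N1 joins the two ends of the chain, and the methyl group and the cyanophenyl ring now stand on neighbouring ring atoms. Writing the ring with localised double bonds, C6-N1 drops to a single bond, C4-C6 rises to a double bond, and C8-N7 goes from triple to double. The formal charges on C4 and N7 are gone in that drawing. For both reaction energies the reactant side's energy is taken off the product side's: a difference between the reactant and the product, each at its lowest located minimum; geometries, harmonic frequencies and energies are all computed at B3LYP-D3(BJ)/def2-SVP in the gas phase; in this class one molecule becomes another; the free energies refer to 298.15 K and to ideal gases at 1 atm each; by the entropy term is meant minus the temperature times the step's change of entropy: plus where entropy falls, minus where it rises. The electronic reaction energy of this step, -62.6 kcal/mol, becomes -57.2 kcal/mol in free energy: the correction amounts to +5.4 kcal/mol. This correction is made of +2.1 kcal/mol in zero-point energy and thermal enthalpy and +3.3 kcal/mol in the entropy term. Class aside, over 17,607 computed steps in which one molecule becomes another, none larger than 26 non-hydrogen atoms, the corrections have their median at +0.1 kcal/mol; -1.6 kcal/mol to +3.1 kcal/mol holds four in five; without a class to go by, the rule by the count of molecules gives the estimate: the electronic reaction energy itself, with a margin of 3.0 kcal/mol. Within the class, over 77 counted steps, the correction has its median at +4.9 kcal/mol; +3.8 kcal/mol to +5.8 kcal/mol holds four of five; this step lies inside that range. The reaction energy in free energy of a further step of this class is estimated as its electronic reaction energy plus 4.9 kcal/mol, the margin being 1.1 kcal/mol, which is that range's greatest distance from the median and holds at least four in five of the counted corrections; neither margin says how accurate a reaction energy is at this level: each measures the spread of the correction. Here the rule by the count of molecules leaves -62.6 kcal/mol as it stands, and the calculation gives -57.2 kcal/mol: a gap of 5.4 kcal/mol, outside that rule's margin of 3.0 kcal/mol. By the class's rule the estimate is -62.6 kcal/mol plus 4.9 kcal/mol, or -57.7 kcal/mol: a gap of 0.5 kcal/mol to the computed -57.2 kcal/mol, inside that rule's margin of 1.1 kcal/mol; here the class's rule comes nearer.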